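`CC(C)O[C:1]1=[CH:5][CH2:7][S:8](=O)(=O)[CH2:2]1`

C7-S8 breaks and C2-S8 breaks; no bond forms between atoms that were apart, yet C7-C5 rises to a double bond, C1-C2 rises to a double bond and C5-C1 drops to a single bond. The reactant `CC(C)O[C:1]1=[CH:5][CH2:7][S:8](=O)(=O)[CH2:2]1` is a five-membered ring of C1, C5, C7, S8 and C2, with the isopropoxy group on C1, a double bond between C1 and C5, and two oxygens on S8. S8 leaves with its two oxygens as sulfur dioxide, `O=S=O`, and the carbon atoms remain as the open chain `[CH2:7]=[CH:5][C:1](=[CH2:2])OC(C)C`, which still bears the isopropoxy group on C1.

The saddle point of this step and the minima on both sides were optimised at B3LYP-D3(BJ)/def2-SVP. Each of the other levels below is a single point on those structures. How high is the saddle point above the reactant, what separates the two sides of the reaction, and how far do these numbers differ from level to level?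

Throughout, energies are given in electronic energy at B3LYP-D3(BJ)/def2-SVP in the gas phase, unless something else is named, and a barrier is counted from the reactant at its lowest located minimum. For the loss of sulfur dioxide, the calculation gives a barrier in electronic energy above the reactant at its lowest located minimum at B3LYP-D3(BJ)/def2-SVP in the gas phase that comes to 18.0 kcal/mol. The two sides of the step are separated by a 6.8 kcal/mol reaction energy in electronic energy between the separate, relaxed molecules of the two sides at B3LYP-D3(BJ)/def2-SVP in the gas phase.

The first single point on the structures of the step yields a barrier in electronic energy above the reactant at its lowest located minimum at PBE0-D3(BJ)/def2-SVP//B3LYP-D3(BJ)/def2-SVP in the gas phase that comes to 24.7 kcal/mol. The opening of the ring then comes with an 18.6 kcal/mol reaction energy in electronic energy between the separate, relaxed molecules of the two sides at PBE0-D3(BJ)/def2-SVP//B3LYP-D3(BJ)/def2-SVP in the gas phase. In electronic energy in the gas phase, the change from B3LYP-D3(BJ)/def2-SVP to PBE0-D3(BJ)/def2-SVP//B3LYP-D3(BJ)/def2-SVP raises the barrier, counted from the reactant at its lowest located minimum, by 6.8 kcal/mol.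

The next single point on the same three structures puts the loss of sulfur dioxide at a barrier in electronic energy above the reactant at its lowest located minimum at PBE0-D3(BJ)/def2-TZVP//B3LYP-D3(BJ)/def2-SVP in the gas phase that comes to 31.0 kcal/mol. For the two sides of the step there is a 25.3 kcal/mol reaction energy in electronic energy between the separate, relaxed molecules of the two sides at PBE0-D3(BJ)/def2-TZVP//B3LYP-D3(BJ)/def2-SVP in the gas phase. In electronic energy in the gas phase, the change from B3LYP-D3(BJ)/def2-SVP to PBE0-D3(BJ)/def2-TZVP//B3LYP-D3(BJ)/def2-SVP raises the barrier, counted from the reactant at its lowest located minimum, by 13.0 kcal/mol.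

The same saddle point also carries a barrier in electronic energy above the reactant at its lowest located minimum at ωB97X-D/def2-SVP//B3LYP-D3(BJ)/def2-SVP in the gas phase that comes to 26.6 kcal/mol. The ring and its two fragments are separated by an 11.5 kcal/mol reaction energy in electronic energy between the separate, relaxed molecules of the two sides at ωB97X-D/def2-SVP//B3LYP-D3(BJ)/def2-SVP in the gas phase. In electronic energy in the gas phase, the change from B3LYP-D3(BJ)/def2-SVP to ωB97X-D/def2-SVP//B3LYP-D3(BJ)/def2-SVP raises the barrier, counted from the reactant at its lowest located minimum, by 8.6 kcal/mol.

With ωB97X-D/6-311+G(d,p), the step shows a barrier in electronic energy above the reactant at its lowest located minimum at ωB97X-D/6-311+G(d,p)//B3LYP-D3(BJ)/def2-SVP in the gas phase that comes to 28.1 kcal/mol. Its two sides are separated by a 12.2 kcal/mol reaction energy in electronic energy between the separate, relaxed molecules of the two sides at ωB97X-D/6-311+G(d,p)//B3LYP-D3(BJ)/def2-SVP in the gas phase. In electronic energy in the gas phase, the change from B3LYP-D3(BJ)/def2-SVP to ωB97X-D/6-311+G(d,p)//B3LYP-D3(BJ)/def2-SVP raises the barrier, counted from the reactant at its lowest located minimum, by 10.1 kcal/mol.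

For the departure of sulfur dioxide from the ring, the last single point in the series arrives at a barrier in electronic energy above the reactant at its lowest located minimum at ωB97X-D/def2-TZVP//B3LYP-D3(BJ)/def2-SVP in the gas phase that comes to 32.7 kcal/mol. The step as a whole has a 17.6 kcal/mol reaction energy in electronic energy between the separate, relaxed molecules of the two sides at ωB97X-D/def2-TZVP//B3LYP-D3(BJ)/def2-SVP in the gas phase. In electronic energy in the gas phase, the change from B3LYP-D3(BJ)/def2-SVP to ωB97X-D/def2-TZVP//B3LYP-D3(BJ)/def2-SVP raises the barrier, counted from the reactant at its lowest located minimum, by 14.8 kcal/mol.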